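Before any number is trusted, the structures have to be read. The reactant `COC/[CH:1]=[CH:5]/COC/[CH:8]=[CH:7]/[CH:9]=[CH2:3]` is one chain. At one end stands a diene, C8, C7, C9 and the terminal methylene C3. C8 carries a methylene group that leads to an ether oxygen, and a further methylene on the other side of that oxygen is bonded to C5. C5 is joined by a double bond to C1, and C1 bears a methoxymethyl group. So diene and alkene are tied by a tether of three atoms, and both partners belong to one molecule.

What must change to reach `COC[C@H:1]1[CH2:3][CH:9]=[CH:7][C@@H:8]2COC[C@@H:5]21`? C3-C1 forms and C8-C5 forms. C9-C7 rises to a double bond. C3-C9 drops to a single bond, C7-C8 drops to a single bond, and C1-C5 drops to a single bond. The product as drawn has a cyclohexene fused to a five-membered ring that holds the ether oxygen; C8 and C5 are the shared atoms. The calculation locates a saddle point of cis shape for this step.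

How high does that saddle point lie, and how much is released on the way to the bicycle? A sceptic asks under which convention a barrier is quoted at all. In what follows, energies are given in electronic energy at B3LYP-D3(BJ)/def2-SVP in the gas phase, unless something else is named, and a barrier is counted from the reactant at its lowest located minimum. For the geometry's own level the answer is a barrier of 21.1 kcal/mol in electronic energy above the reactant at its lowest located minimum at B3LYP-D3(BJ)/def2-SVP in the gas phase. The ring closure then comes out with a -38.5 kcal/mol reaction energy in electronic energy between the separate, relaxed molecules of the two sides at B3LYP-D3(BJ)/def2-SVP in the gas phase.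

How firmly does such a figure stand once the same optimised structures are handed to another level as single points? The next level to ask brings a barrier of 22.6 kcal/mol in electronic energy above the reactant at its lowest located minimum at M06-2X/6-31G(d)//B3LYP-D3(BJ)/def2-SVP in the gas phase. Set against the starting value, in electronic energy in the gas phase, the change from B3LYP-D3(BJ)/def2-SVP to M06-2X/6-31G(d)//B3LYP-D3(BJ)/def2-SVP raises the barrier, counted from the reactant at its lowest located minimum, by 1.5 kcal/mol. For the two sides of the step this level has a -44.0 kcal/mol reaction energy in electronic energy between the separate, relaxed molecules of the two sides at M06-2X/6-31G(d)//B3LYP-D3(BJ)/def2-SVP in the gas phase.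

What does the remaining level say? The computed result is a barrier of 25.1 kcal/mol in electronic energy above the reactant at its lowest located minimum at M06-2X/def2-TZVP//B3LYP-D3(BJ)/def2-SVP in the gas phase. The product side is reached with a -38.4 kcal/mol reaction energy in electronic energy between the separate, relaxed molecules of the two sides at M06-2X/def2-TZVP//B3LYP-D3(BJ)/def2-SVP in the gas phase. As for the distance from the geometry's own level, in electronic energy in the gas phase, the change from B3LYP-D3(BJ)/def2-SVP to M06-2X/def2-TZVP//B3LYP-D3(BJ)/def2-SVP raises the barrier, counted from the reactant at its lowest located minimum, by 4.0 kcal/mol.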